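Which bonds change in the step `FC(F)(F)[C:7]#[N+:8][O-:3].COC(=O)[C:4](Br)=[CH2:2]>>COC(=O)[C@:4]1(Br)[O:3][N:8]=[C:7](C(F)(F)F)[CH2:2]1`, and how high is its barrier?

Two bonds have to be made, C7-C2 and O3-C4. No bond has to be broken outright: C7-N8 goes from a triple to a double bond, and C2-C4 drops to a single bond.

Take the partners in turn. The nitrile oxide `[O-:3][N+:8]#[C:7]C(F)(F)F` is a chain of three atoms, C7, N8 and O3, with the trifluoromethyl group on C7, a formal positive charge on N8 and a formal negative charge on O3. The alkene `[CH2:2]=[C:4](Br)C(=O)OC` has two carbons of interest. C4 carries the bromine and the methyl ester group, and C2 is an unsubstituted methylene end.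

The labels fix the way the two partners join. The two ends of the chain each bond to one alkene carbon: C7 bonds to the methylene end C2, and O3 bonds to C4, the carbon with the bromine and the ester group. Three ring atoms thus come from the nitrile oxide and two from the alkene.

The product `COC(=O)[C@@:4]1(Br)[CH2:2][C:7](C(F)(F)F)=[N:8][O:3]1` is a neutral five-membered ring running C4, O3, N8, C7, C2 and back to C4. In this ring, N8 and C7 are joined by the double bond, and the trifluoromethyl group stays on C7. C2 is now a methylene group between C4 and C7. C4 is a stereocentre with four different substituents: O3, C2, the bromine and the ester carbon. The formal charges on N8 and O3 are gone.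

At the saddle point the reacting atoms form a ring of five atoms, and the ester carbonyl group is s-cis to the reacting C2-C4 double bond.

What remains is the height of the barrier to this saddle point.

No structure was relaxed in a solvent: each number there rests on single points at the gas-phase geometries and is set against the gas phase; energies are electronic, at B3LYP-D3(BJ)/def2-SVP, the barrier counted from the complex of the two partners; 0.5 kcal/mol or less counts as about the same. The calculation finds a barrier of 12.2 kcal/mol in the gas phase for this step. Acetonitrile lowers the barrier by 1.5 kcal/mol in the conductor-like model and lowers it by 2.1 kcal/mol in SMD. Toluene lowers the barrier by 0.8 kcal/mol in the conductor-like model and lowers it by 0.9 kcal/mol in SMD. Acetonitrile leaves the barrier 0.7 kcal/mol below where toluene leaves it, both in the conductor-like model. By charge is meant the IAO charge. The labelled atoms are, as drawn, C7, N8 and O3 of the nitrile oxide and C4 and C2 of the alkene; at them C7-C2 and O3-C4 form, C7-N8 goes from a triple to a double bond, C2-C4 drops to a single bond, and O3-N8 is drawn single on both sides. The labelled atoms bear 0.15 e less charge, whatever its sign, at the transition state than at the reactant end of the path. Take 100 steps computed alike whose labelled atoms bear over 0.10 e less charge, signs aside, at the transition state: acetonitrile in the conductor-like model lowers the barrier in 31 of them, leaves it about the same in 36 and raises it in 33; this step is among the 31 with the lower barrier; in SMD acetonitrile lowers this step's barrier.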